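Let us start from the drawing, with the groups at the reacting atoms in view: `CN(C)C(=O)[C:8]1=[CH:4][CH:1]=[CH:7][CH2:9][S:5](=O)(=O)[CH2:2]1>>CN(C)C(=O)[C:8](/[CH:4]=[CH:1]\[CH:7]=[CH2:9])=[CH2:2].O=[S:5]=O`. The step drawn here, read from left to right, is a cheletropic loss of sulfur dioxide from a 2,7-dihydrothiepine 1,1-dioxide to a hexa-1,3,5-triene whose middle double bond is cis along the chain.

What do you have on the left? One molecule, a seven-membered ring of six carbons and one sulfur. What sits at S5? Two oxygens, plus the ring carbons C2 and C9, and each of those two carbons carries two hydrogens. And what stands next to them? C2 has C8 as its ring neighbour, and C8 bears the dimethylamide group, whose carbonyl carbon is bonded to C8 and whose nitrogen carries two methyl groups. C9 has C7 as its ring neighbour, and C7 carries one hydrogen, as do C1 and C4.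

What do you have on the right? Two molecules. One is the open chain `[CH2:9]=[CH:7]/[CH:1]=[CH:4]\[C:8](=[CH2:2])C(=O)N(C)C`, which runs C2, C8, C4, C1, C7, C9, with C2 and C9 as its methylene ends. The other is sulfur dioxide, `O=[S:5]=O`, which holds S5. Which bonds are gone? C9-S5 and C2-S5 break, and the ring opens. What is new on the right? C9-C7, C1-C4 and C8-C2 rise to double bonds, while C7-C1 and C4-C8 drop to single bonds.

Both levels are run on one set of geometries, from B3LYP-D3(BJ)/def2-SVP; electronic energies in the gas phase are used throughout; reaction energies are differences between the separate, relaxed molecules of the two sides. For this step the calculation gives a reaction energy of 14.9 kcal/mol at B3LYP-D3(BJ)/def2-SVP and of 20.4 kcal/mol at ωB97M-V/def2-TZVP; the shift is +5.5 kcal/mol. Over 137 counted steps of this class, the median shift is +7.2 kcal/mol and eight of ten fall between +5.3 kcal/mol and +8.6 kcal/mol; among those counted, this step lies inside that span. As to a further step of the class, its reaction energy at B3LYP-D3(BJ)/def2-SVP plus 7.2 kcal/mol stands for the one at ωB97M-V/def2-TZVP, usually to within 1.9 kcal/mol (how far that span reaches from its median); what the margin covers is the shift's spread among the counted steps, not the error of either level. Worked on this step, 14.9 kcal/mol plus 7.2 kcal/mol makes 22.1 kcal/mol; the value computed at ωB97M-V/def2-TZVP is 20.4 kcal/mol; the difference, 1.7 kcal/mol, is inside the margin; without the median shift the two values lie 5.5 kcal/mol apart.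

How often such an estimate holds was counted on some computed cases of the class; for further cases it may hold less often.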